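Notes to self on the bonds to make and break, label by label, in `C[CH:2](NN[CH:4]=[O:7])[OH:1]>>C[C:2](NN[CH2:4][OH:7])=[O:1]`. Sorted by what happens to the bonds, this step stands with steps that start from one molecule, from two public data sets, recomputed at one level, in which likewise a carbon-hydrogen bond forms, a hydrogen-oxygen bond forms, a carbon-hydrogen bond breaks, a hydrogen-oxygen bond breaks, a carbon-oxygen single bond becomes a double bond and a carbon-oxygen double bond becomes a single bond. The sorting looks at the changing bonds and at which of them share an atom, at nothing beyond in the molecule; the members hold up to 10 non-hydrogen atoms. C4-H2 and O7-H1 form, and C2-H2 and O1-H1 break. C2-O1 rises to a double bond and C4-O7 drops to a single bond in the same step. The reactant, `C[CH:2]([OH:1])NN[CH:4]=[O:7]`, is one open chain with a nitrogen-nitrogen single bond in the middle, and each of those two nitrogens carries one hydrogen as drawn. On one side of that bond stands C2, a carbon with four single bonds: to a methyl group, to a nitrogen, to H2 and to the hydroxyl oxygen O1, which bears H1. On the other side stands a formyl group: C4 is bonded to the other nitrogen, bears one hydrogen and has a double bond to O7. The drawing holds no formal charges. At the saddle point the reacting atoms C2, H2, C4, O7, H1 and O1 form a ring of six atoms. The product, `C[C:2](=[O:1])NN[CH2:4][OH:7]`, has an acetyl group on one nitrogen, where C2 now bears the methyl group and a double bond to O1. On the other nitrogen it has a hydroxymethyl group, where C4 now bears the former H2 beside its original hydrogen, and O7 bears the former H1. One level throughout, B3LYP-D3(BJ)/def2-SVP, geometries and harmonic frequencies included; 298.15 K, an ideal gas at 1 atm; in this class one molecule passes through the saddle point; each barrier is taken from the minimum at the reactant end of the path. From electronic to Gibbs free energy a barrier adds three changes: zero-point energy, thermal enthalpy, and entropy times minus the temperature. This step's barrier goes from 48.2 kcal/mol in electronic energy to 46.7 kcal/mol in free energy: by -1.5 kcal/mol. 76 of this class's steps give a median correction of -3.2 kcal/mol; their middle four fifths span -4.3 kcal/mol to -2.5 kcal/mol; the step told here lies over that range. To estimate a further step of this class, take 3.2 kcal/mol off its electronic barrier and expect to be within 1.1 kcal/mol, as for at least four in five counted steps. For this step the median correction gives 45.0 kcal/mol, the computed barrier 46.7 kcal/mol: a gap of 1.7 kcal/mol, outside the margin.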